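What does the barrier of this step come to in two calculations on one set of geometries, and what do I allow for on a next step of its class?

Start with the drawing and with what sits on the reacting atoms: `CC(=O)[N-:7]/[N+:8](C)=[N:6]/C.C[Se][CH:3]=[CH2:2]>>C[Se][C@@H:3]1[N:6](C)[N:8](C)[N:7](C(C)=O)[CH2:2]1`. The step drawn here, read from left to right, is a 1,3-dipolar cycloaddition of an azimine to an alkene.

The azimine `C/[N:6]=[N+:8](\C)[N-:7]C(C)=O` is an open chain of three nitrogens, N7, N8 and N6. N7, at one end, carries the formal negative charge and an acetyl group, and the carbonyl carbon of that group stands right next to it. N8, in the centre, carries the formal positive charge and a methyl group. N6, at the other end, carries a methyl group and is joined to N8 by a double bond.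

The alkene `[CH2:2]=[CH:3][Se]C` has two different ends. C3 carries one hydrogen and a selenium atom, and that selenium carries a methyl group. C2 is a methylene end with two hydrogens.

Each end of the azimine chain meets one end of the alkene. N6 bonds to C3, the carbon with the selenium, and N7 bonds to C2, the methylene end. Thus N6-C3 forms and N7-C2 forms. N6-N8 drops to a single bond, and C3-C2 drops to a single bond.

The product `C[Se][C@H:3]1[CH2:2][N:7](C(C)=O)[N:8](C)[N:6]1C` holds a new saturated five-membered ring of three nitrogens and two carbons, with no formal charges left. C3 now bears N6 along with its selenium and hydrogen, C2 bears N7 along with its two hydrogens, and N6, N8 and N7 each keep the group they came with.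

Both barriers are electronic energies in the gas phase, counted from the separated molecules, on geometries from B3LYP-D3(BJ)/def2-SVP. 5.2 kcal/mol at B3LYP-D3(BJ)/def2-SVP, 11.2 kcal/mol at B3LYP-D3(BJ)/def2-TZVP: this step's barrier moves by +6.0 kcal/mol between the two. The class's own record, 162 steps computed alike: a median move of +6.4 kcal/mol, eight of ten from +4.5 kcal/mol to +7.8 kcal/mol: this step lies inside that span. The barrier at B3LYP-D3(BJ)/def2-SVP with the class's median added came within 1.9 kcal/mol of the barrier at B3LYP-D3(BJ)/def2-TZVP in eight of ten or more of these steps: allow for as much on a next step of the class. For this step too the sum came within the allowance: 11.6 kcal/mol, 0.4 kcal/mol from its barrier at B3LYP-D3(BJ)/def2-TZVP; with nothing added the two barriers lie 6.0 kcal/mol apart; this step is itself among the 162 steps counted.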